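`CO[C:6](=[O:7])[N-:4][N+:5]#[C:2]c1ccc(C(C)=O)cc1`

A: One bond has to be made, C2-O7, and none has to be broken: `CO[C:6](=[O:7])[N-:4][N+:5]#[C:2]c1ccc(C(C)=O)cc1>>CO[c:6]1[o:7][c:2](-c2ccc(C(C)=O)cc2)[n:5][n:4]1`. As drawn, from left to right, this step is a ring closure of an N-acyl nitrile imine to a 1,3,4-oxadiazole. The ring closes through the carbonyl oxygen of the alkoxycarbonyl group on nitrogen, not through that group's alkoxy oxygen.

B: Read the reactant for me, atom by atom.

A: The chain runs from C2 through N5 and N4 to C6. C2 bears the benzene ring with the acetyl group and is drawn with a triple bond to N5. N5 carries the formal positive charge and N4 the formal negative charge. C6 bears the methoxy group and O7, the carbonyl oxygen, drawn with a double bond.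

B: Now the product.

A: The ring runs C2, N5, N4, C6, O7, and C2-O7 closes it. Both formal charges are gone. The methoxy group stays on C6, and the benzene ring with its acetyl group stays on C2.

B: C2-O7 is the one new bond, yet the drawing moves others as well.

A: Yes. C6-O7 drops to a single bond, N4-C6 rises to a double bond, and C2-N5, triple in the reactant, is double in the ring.

B: Then take the path, with the terms fixed.

A: The level is B3LYP-D3(BJ)/def2-SVP in the gas phase and the energies are given in electronic energy, unless something else is named; a barrier is counted from the minimum at the reactant end of the path. The charges are IAO charges and the bond orders are of Wiberg's kind, in the IAO basis. Along the path the bonds change in one stage.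

B: Take C2-O7 as the bond to watch.

A: In the calculation, the point at 1% of the stretch of the path in which the bonds change has an electronic energy at B3LYP-D3(BJ)/def2-SVP in the gas phase of 6.8 kcal/mol above the minimum at the reactant end of the path, with 2.53 Å for C2-O7 (bond order 0.09).

B: Where does the transition state lie?

A: On the calculated path, 33% of the stretch of the path in which the bonds change lies before the transition state.

B: How far has the bond change come at that transition state?

A: Judged by how far the bond change has come at the transition state, 20% (under 40% early, over 60% late), the transition state is early; the per cent of the stretch says where it lies on the way, which is another measure.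

B: What do C2 and O7 show at that place?

A: On the same path, the point at 33% of the stretch of the path in which the bonds change has an electronic energy at B3LYP-D3(BJ)/def2-SVP in the gas phase of 8.9 kcal/mol above the minimum at the reactant end of the path, with 2.23 Å for C2-O7 (bond order 0.23). From the point at 33% of that stretch the energy has 33.4 kcal/mol yet to fall to the minimum at the product end of the path. The step comes with a -24.5 kcal/mol reaction energy in electronic energy between the minima at the two ends of the path at B3LYP-D3(BJ)/def2-SVP in the gas phase.

B: Where on the stretch does C2-O7 reach half of its change?

A: C2-O7 reaches half of its change at 62% of the stretch of the path in which the bonds change.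

B: How high is the barrier?

A: The calculation gives an 8.9 kcal/mol barrier in electronic energy above the minimum at the reactant end of the path at B3LYP-D3(BJ)/def2-SVP in the gas phase. Beside it stands a 7.0 kcal/mol barrier in electronic energy above the minimum at the reactant end of the path at ωB97M-V/def2-TZVP//B3LYP-D3(BJ)/def2-SVP in the gas phase. This step's reaction energy is better taken from ωB97M-V/def2-TZVP, which on the same geometries gives -33.6 kcal/mol.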